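In `C=C(NC(C)=O)/[CH:6]=[CH:5]\[CH:3]=[CH:8]/[CH3:7]>>C=C(NC(C)=O)[CH2:6]/[CH:5]=[CH:3]\[CH:8]=[CH2:7]` the bond H7-C6 has to be made and the bond H7-C7 has to be broken. H7 starts on C7, the carbon of the methyl group at the end of the chain, and ends on C6, the chain carbon bonded to the carbon that bears the amide nitrogen.

The step drawn here, read from left to right, is a [1,5]-sigmatropic hydrogen shift.

The chain C6, C5, C3, C8, C7 has to rearrange its double bonds as well: C5-C6 drops to a single bond, C3-C5 rises to a double bond, C8-C3 drops to a single bond and C7-C8 rises to a double bond. In the drawing, the amide group and the methylene group beside the chain stay as they are.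

The saddle point of this shift and the minima on both sides were optimised at B3LYP-D3(BJ)/def2-SVP, and each of the other levels is a single point on those geometries. How high is the barrier at the geometries' own level, and how far does the number differ at the others?

Unless the sentence names something else, read every energy as electronic energy at B3LYP-D3(BJ)/def2-SVP in the gas phase and every barrier as measured from the reactant at its lowest located minimum. For the passage of H7 from C7 to C6 the calculation finds a barrier of 36.8 kcal/mol at B3LYP-D3(BJ)/def2-SVP in the gas phase, in electronic energy, above the reactant at its lowest located minimum. And the two minima? Here the computed result is a reaction energy of 3.0 kcal/mol at B3LYP-D3(BJ)/def2-SVP in the gas phase, in electronic energy, between the reactant and the product, each at its lowest located minimum.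

Next comes B3LYP-D3(BJ)/6-31G(d), the same functional with another basis set. What does it make of those geometries? On them the answer is a barrier of 38.5 kcal/mol at B3LYP-D3(BJ)/6-31G(d)//B3LYP-D3(BJ)/def2-SVP in the gas phase, in electronic energy, above the reactant at its lowest located minimum. For the two minima there is a reaction energy of 3.3 kcal/mol at B3LYP-D3(BJ)/6-31G(d)//B3LYP-D3(BJ)/def2-SVP in the gas phase, in electronic energy, between the reactant and the product, each at its lowest located minimum. How large is the shift? Set against B3LYP-D3(BJ)/def2-SVP, B3LYP-D3(BJ)/6-31G(d)//B3LYP-D3(BJ)/def2-SVP raises the barrier, counted from the reactant at its lowest located minimum, by 1.7 kcal/mol; both barriers are in electronic energy in the gas phase.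

Another functional and another basis set meet in ωB97X-D/6-311+G(d,p). What barrier belongs to this level? On the same geometries the answer is a barrier of 39.1 kcal/mol at ωB97X-D/6-311+G(d,p)//B3LYP-D3(BJ)/def2-SVP in the gas phase, in electronic energy, above the reactant at its lowest located minimum. The minima on both sides come out with a reaction energy of 1.5 kcal/mol at ωB97X-D/6-311+G(d,p)//B3LYP-D3(BJ)/def2-SVP in the gas phase, in electronic energy, between the reactant and the product, each at its lowest located minimum. What remains is the shift for this level. Set against B3LYP-D3(BJ)/def2-SVP, ωB97X-D/6-311+G(d,p)//B3LYP-D3(BJ)/def2-SVP raises the barrier, counted from the reactant at its lowest located minimum, by 2.3 kcal/mol; both barriers are in electronic energy in the gas phase.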